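How high is the barrier between the two structures of this step, `C(C)(C)(C)c1[c:7]c([nH]n1)N(C(=O)N1CCCN(C(C2CCOCC2)=O)CC1)C[CH:3]=[CH2:2]>>[nH]1c2[c:7]([C@@H:3]([CH2:2])CN2C(N2CCCN(C(=O)C3CCOCC3)CC2)=O)c(n1)C(C)(C)C`?

In kind, the step is a closure of a five-membered ring by an aryl radical at an allyl group.

Which bonds have to change? In the reactant, C7 is a ring carbon that carries no hydrogen and bears the unpaired electron. One bond forms, C3-C7. C2-C3 becomes single, and in the product the unpaired electron sits on C2, a methylene carbon hanging from the new ring. No bond breaks as drawn.

What stands around the reacting atoms? One ring neighbour of C7 bears a tert-butyl group. The other bears the nitrogen that holds the allyl group. That nitrogen also carries a carbonyl group, which links it to a seven-membered ring with two nitrogens. In the product, a five-membered ring is fused to the ring with the two adjacent nitrogens.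

How close are C3 and C7 at the transition state? The computation yields C3-C7 measuring 2.27 Å at the saddle point, and the new bond in the product has C3-C7 measuring 1.51 Å at the product end.

What happens to the double bond meanwhile? For the allyl group, the three structures show a C2-C3 length of 1.32 Å at the start of the path, a C2-C3 distance of 1.35 Å at the saddle point and a C2-C3 distance of 1.49 Å at the path's end.

Now the question from the opening can be taken up. The neural network potential OrbMol v2 provided both geometries and energies. Throughout, gas-phase electronic energy is meant, measured from the minimum on the reactant side. The ring closure faces a 7.7 kcal/mol barrier. The path was traced from one starting conformer.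

Where does the step finish? The two structures differ by a reaction energy of -30.8 kcal/mol from one end of the path to the other. The potential mimics ωB97M-V/def2-TZVPD.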